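The case is drawn as `O=C([NH:6][C@@:9]1([c:2]2ccccc2)[CH2:4][N:5]([CH2:3][CH2:1][CH2:8]1)[CH2:7]C1CC1)c1c(C(F)(F)F)cc(C(F)(F)F)cc1OC`. Start at the methoxy group on the benzene ring, which also carries a pair of trifluoromethyl groups. From that ring a carbonyl group leads to the amide nitrogen N6, and N6 is bonded to the quaternary carbon C9. C9 also bears a phenyl ring through C2, and it belongs to the saturated ring that moves, C9-C4-N5-C3-C1-C8, which C8 closes by its bond back to C9. The ring nitrogen N5 carries C7, a methylene group joined to a cyclopropyl ring. What happens here is a piperidine ring leaving its chair. N6 on C9 is axial, C2 on C9 is equatorial and C7 on N5 is equatorial in the starting chair. Geometries and energies were taken from OrbMol v2, a neural network potential. The path starts from this chair, which need not be the lower one.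

The forecaster began from the parent carbocycle and reasoned that placing nitrogen at N5 would trim both its barrier and its twist-boat energy a little, with the shorter bonds there offset by the missing inward hydrogen. It judged the quaternary centre C9 the decisive feature: axial N6 met only the nearly free lone pair on N5 and the axial hydrogen on C1, a real but modest strain that the twist-boat would partly relieve. The aromatic ring at C2, it thought, would gain little or lose slightly as it rotated. It also noted a weak contact between the amide hydrogen on N6 and the lone pair of N5 across C4, which the twist form could keep or improve by adjusting the torsion about C9-C4. The cyclopropylmethyl group at C7 was expected to stay pseudo-equatorial, with inversion at N5 costing little, and the substituted benzamide to remain a spectator apart from small dispersion contacts. Together these reasons led it to a barrier a little below the parent value and a twist-boat somewhat above the start.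

The two minima are a chair and a twist-boat. Barriers start from the first minimum, in gas-phase electronic energy, where nothing else is named. The ring makes a climb of 12.6 kcal/mol in electronic energy to the saddle point, and the same crossing carries a barrier of 12.2 kcal/mol in free energy at 298 K, low modes treated after Grimme. The path was traced from one initial conformer. The guess for the barrier in electronic energy, 9.5 kcal/mol, lay 3.1 kcal/mol too low. The step ends 10.0 kcal/mol above its start in electronic energy. On end minus start in electronic energy the forecaster offered 4.5 kcal/mol, which is 5.5 kcal/mol too low. In free energy at 298 K, the end minus the start is 9.4 kcal/mol. From there the ring faces 2.6 kcal/mol in electronic energy for the reverse step. The potential mimics ωB97M-V in def2-TZVPD. The total of the bond angles around N5 is about 335° in the chair, 343° at the top and about 340° in the twist-boat. At the top the total pucker of the ring comes to 0.61 Å; it is 0.59 Å in the chair and 0.76 Å in the twist-boat. Other ways out of this chair, and the other chair, were not computed.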